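I start with what is drawn. The reactant is `C=CC[C@](C)(C=C)C1OCCO1`, with labels `C[C@@:9](C1OCCO1)([CH2:7][CH:6]=[CH2:8])[CH:4]=[CH2:5]`. C9 carries four carbon groups: a methyl group, the carbon of a five-membered dioxolane ring, the vinyl group made of C4 and C5, and the allyl group made of C7, C6 and C8. I trace the chain of reacting atoms: C5, C4, C9, C7, C6, C8. Two double bonds, one at each end, with C7-C9 as the single bond in the middle.

Now the product, `C/[C:9](C1OCCO1)=[CH:4]/[CH2:5][CH2:8][CH:6]=[CH2:7]`. C8-C5 forms. C7-C9 breaks. C9-C4 rises to a double bond and C6-C7 rises to a double bond. C4-C5 drops to a single bond and C8-C6 drops to a single bond. In the product C9 sits in a double bond and keeps its methyl group and its dioxolane ring. At the transition state the reacting atoms form a ring of six atoms, and its shape is a boat.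

What would one expect from the structures alone? The forecaster reasoned that this is a sigmatropic shift passing through one cyclic event, so the path should run in one stage. It thought that the substituents on C9 would weaken C7-C9 and would support radical-like character there, so that C7-C9 should change before C8-C5. The forecaster judged the step to be exothermic, and it expected an early transition state for that reason. For the barrier, the forecaster argued that the gain in the product should bring the height down, while the boat shape should cost something extra.

Now I walk the path. I need conventions before I look at anything: the level is B3LYP-D3(BJ)/def2-SVP in the gas phase and the energies are given in electronic energy, unless something else is named; a barrier is counted from the minimum at the reactant end of the path. Also, the bond orders are of Wiberg's kind, in the IAO basis.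

I begin near the reactant end and look at the two ends C8 and C5, and at the bond from C9 to the allyl group. There, 4% into the stretch of the path in which the bonds change, the electronic energy at B3LYP-D3(BJ)/def2-SVP in the gas phase stands at 17.5 kcal/mol above the minimum at the reactant end of the path; C8-C5 is 2.68 Å long (bond order 0.03), C7-C9 is 1.70 Å long (0.87).

Next I go to the top. What do the same two bonds look like there? In the calculation, 53% into that stretch the energy stands at 37.9 kcal/mol; C8-C5 is 2.24 Å long (bond order 0.38), C7-C9 is 2.25 Å long (0.36).

I want to know where the saddle point lies on this stretch. The transition state comes at 53% of the stretch of the path in which the bonds change. On its position: the blind forecast that the transition state would be early does not hold: judged by how far the bond changes have come, the transition state is central.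

Then the sequence of the two sigma bonds. The forecast that C7-C9 would change before C8-C5 along the path has the numbers leaning for it: the bond orders put C7-C9 ahead, though it does not lead by enough on every measure for a firm call.

How many stages does the path have? The forecast that the path would run in one stage holds: the path runs in one stage.

That leaves the height. The climb from the reactant minimum comes out as a barrier of 37.9 kcal/mol in electronic energy above the minimum at the reactant end of the path at B3LYP-D3(BJ)/def2-SVP in the gas phase. On the same geometries, the second method gives a barrier of 46.8 kcal/mol in electronic energy above the minimum at the reactant end of the path at ωB97M-V/def2-TZVP//B3LYP-D3(BJ)/def2-SVP in the gas phase. As for the number put forward in advance, the blind forecast of 32.0 kcal/mol for the barrier in electronic energy above the minimum at the reactant end of the path at B3LYP-D3(BJ)/def2-SVP in the gas phase came out 5.9 kcal/mol too low.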